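The forecaster thought the substituents should help. What has to be settled is where they stand and what the step asks of the atoms around them: `C[Si](C)(C)[C:5]1=[CH:8][CH:4]=[CH:3][C:1](C)(C)[S:9]1>>C[Si](C)(C)[C:5](/[CH:8]=[CH:4]\[CH:3]=[C:1](C)C)=[S:9]`. Going round the drawing, S9, C1, C3, C4, C8 and C5 close a ring of six atoms. C1 carries two methyl groups, and C5 carries the trimethylsilyl group. S9-C1 is the bond that breaks. S9-C5, C1-C3 and C4-C8 each rise to a double bond, while C3-C4 and C8-C5 each drop to a single bond. The step drawn here, read from left to right, is a six-electron ring opening of a 2H-thiopyran, in which the bond from sulfur to the saturated ring carbon breaks, to an open-chain thiocarbonyl compound with a cis middle double bond.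

The forecaster reasoned that the two methyl groups on C1 should steady the alkene taking shape at that carbon and should lower the barrier. It reasoned that the trimethylsilyl group should steady the thiocarbonyl group forming at C5. The forecaster argued that the carbon-sulfur bond in this ring should be robust. The forecaster judged that the closed sulfur ring should be the more stable isomer and that the opening should cost energy. The barrier was expected to come from the balance of these effects. What of the breaking bond at the saddle point? The forecaster reasoned that S9-C1 should start long and that the step should be mildly uphill, so the distance should be much extended at the transition state. It expected the shifting double bonds to stand midway between their limits. A transition state of that kind would be central.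

Each of these claims needs a number before it can be weighed. How high is the climb, and from what is it counted? Barriers are counted from the reactant at its lowest located minimum; unless something else is named they are given in free energy (harmonic, 1 M), in the gas phase, at ωB97M-V/def2-TZVP//B3LYP-D3(BJ)/def2-SVP. The calculation gives a 30.8 kcal/mol barrier in free energy (harmonic, 1 M) above the reactant at its lowest located minimum at ωB97M-V/def2-TZVP//B3LYP-D3(BJ)/def2-SVP in the gas phase. The blind forecast of 27.0 kcal/mol for the barrier in free energy (harmonic, 1 M) above the reactant at its lowest located minimum at ωB97M-V/def2-TZVP//B3LYP-D3(BJ)/def2-SVP in the gas phase lies 3.8 kcal/mol under the calculated value.

And what separates the two ends of the step? Between them the calculation places a reaction energy of 21.2 kcal/mol in free energy (harmonic, 1 M) between the separate, relaxed molecules of the two sides at ωB97M-V/def2-TZVP//B3LYP-D3(BJ)/def2-SVP in the gas phase. Does anything interrupt the way from one end to the other? The path runs in one stage.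

Now the breaking bond, the one place where a distance can be checked directly. The optimised structures have S9-C1 at 1.86 Å at the reactant end of the path and S9-C1 at 2.70 Å at the transition state. The forecast of 2.35 Å for S9-C1 is 0.35 Å shorter than the calculated value.

A distance alone leaves open how much bonding remains and what has happened to the charge, so a second kind of measure is needed. For that purpose, by bond order is meant the Wiberg bond order in the IAO basis, by charge the IAO charge, at B3LYP-D3(BJ)/def2-SVP. What happens at the two ends of the breaking bond? On sulfur the calculation has a charge of 0.14 e on S9 at the reactant end of the path and then a charge of -0.10 e on S9 at the transition state. The carbon end has a charge of -0.01 e on C1 at the reactant end of the path and then a charge of 0.12 e on C1 at the transition state.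

How much of the bond remains at the saddle point? The structure there has a bond order of 0.24 for S9-C1. On the scale from reactant to product, S9-C1 has covered 79% of the way to its product bond order. And the bonds of the shifting framework? The structure there has a bond order of 1.53 for S9-C5, a bond order of 1.50 for C1-C3 and a bond order of 1.45 for C4-C8. Beside these stand a bond order of 1.34 for C3-C4 and a bond order of 1.35 for C8-C5.

Where on the path, then, does the saddle point sit? The blind forecast that the transition state would be central does not hold: the saddle point is late.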